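Read off the structures as drawn, the reaction is `CS[CH:9]=[C:1]=O.C1CO[CH:5]=[CH:6]C1>>CS[C@@H:9]1[C:1](=O)[C@H:6]2CCCO[C@@H:5]12`, and the groups on and next to its reacting atoms can be named one by one. As drawn, from left to right, this step is a [2+2] cycloaddition of a ketene with an alkene to a cyclobutanone.

The ketene, `CS[CH:9]=[C:1]=O`, is a short chain. A methyl group sits on sulfur, and sulfur sits on C9. C9 also bears one hydrogen and is joined by a double bond to C1. C1 carries no hydrogen and no carbon substituent: its remaining partner is the oxygen, held by a second double bond.

The alkene, `[CH:6]1=[CH:5]OCCC1`, is a dihydropyran, a six-membered ring of five carbons and one oxygen with a single carbon-carbon double bond, between C5 and C6. C5 bears one hydrogen and is bonded directly to the ring oxygen. C6 bears one hydrogen and is bonded to a methylene group of the ring. Three methylene groups in a row lead from C6 round to the ring oxygen.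

So each reacting double bond has a heteroatom at one end: sulfur on C9 in the ketene, the ring oxygen on C5 in the alkene.

Two bonds form. C9-C5 joins the carbon bearing sulfur to the carbon bearing the ring oxygen. C1-C6 joins the carbon bearing the carbonyl oxygen to the remaining alkene carbon. C9-C1 drops to a single bond, and C6-C5 drops to a single bond.

New in the product, `CS[C@@H:9]1[C:1](=O)[C@H:6]2CCCO[C@H:5]21`, is a four-membered ring of C9, C1, C6 and C5, which shares the C6-C5 bond with the six-membered ring. C1 is now a ketone carbon between C9 and C6, the methylthio group and the ring oxygen stand on neighbouring ring carbons, and C9, C6 and C5 are each drawn as stereocentres.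

Counted from the separated molecules; in this class two molecules meet at the saddle point; all at B3LYP-D3(BJ)/def2-SVP, geometries and harmonic frequencies too, as ideal gases at 298.15 K and 1 atm each. A Gibbs free energy of activation adds to the electronic barrier the changes in zero-point energy, thermal enthalpy and, times minus the temperature, entropy. This reaction's barrier: 11.6 kcal/mol in electronic energy, 26.2 kcal/mol in free energy; the correction is +14.6 kcal/mol. By itself the entropy term is +13.6 kcal/mol: two molecules that moved freely are one unit at the saddle point, and that motion is now vibration. Four in five of 86 counted reactions of the class show a correction from +12.9 kcal/mol to +14.9 kcal/mol, median +14.1 kcal/mol; here it lies inside that range. Adding 14.1 kcal/mol to the electronic barrier of each of these reactions gave the one in free energy to within 1.2 kcal/mol in at least four cases in five: the margin to keep. 11.6 kcal/mol plus 14.1 kcal/mol makes 25.7 kcal/mol; computed: 26.2 kcal/mol; the gap, 0.5 kcal/mol, lies inside the margin.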